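The question is which bonds change when an acetyl-bearing ketene meets cyclobutanone, and how high the barrier of that step is.

In `CCC[C:7](=[C:3]=[O:1])[C:10](C)=[O:4]`, C3 is the ketene carbon, doubly bonded to O1 on one side and to C7 on the other. C7 carries two groups: a propyl chain and an acetyl group, whose carbonyl carbon C10 bears a methyl group and the oxygen O4. This molecule therefore holds a row of four atoms, O4, C10, C7 and C3, with double bonds at O4-C10 and C7-C3 and a single bond at C10-C7 between them.

In `C1C[C:2](=[O:6])C1`, the carbonyl carbon C2 is a member of a four-membered ring, with a ring methylene group on each side, and it carries O6 by a double bond. Four atoms from one molecule and two from the other make a ring of six when the ends of the two rows are joined.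

The product as drawn is `CCC[C:7]1=[C:10](C)[O:4][C:2]2(CCC2)[O:6][C:3]1=[O:1]`. O4 is joined to C2 and O6 to C3, so two bonds form: O4-C2 and C3-O6. Both belong to the same step, and no hydrogen moves. C10-C7 rises to a double bond. O4-C10, C7-C3 and C2-O6 each drop to a single bond. In the product, O1 is the carbonyl oxygen on C3, C10 still bears its methyl group, and C7 still bears its propyl chain. C2 is now a spiro centre, shared by the four-membered ring and the new six-membered ring, and it carries both O4 and O6.

No structure was relaxed in a solvent: each number there rests on single points at the gas-phase geometries and is set against the gas phase; energies are electronic, at B3LYP-D3(BJ)/def2-SVP, the barrier counted from the complex of the two partners; 0.5 kcal/mol or less counts as about the same.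

The calculation gives a barrier of 8.5 kcal/mol in the gas phase for this step.

For acetonitrile, the conductor-like model raises the barrier by 1.1 kcal/mol; SMD raises it by 0.6 kcal/mol.

For toluene, the conductor-like model raises the barrier by 0.6 kcal/mol; SMD raises it by 0.3 kcal/mol: the second counts as about the same as in the gas phase.

Acetonitrile and toluene leave the barrier about where the other does, 0.5 kcal/mol apart, both in the conductor-like model.

The charges are IAO charges.

The labelled atoms are C3, C7 and O1 of the ketene unit, C10 and O4 of the acetyl group, and C2 and O6 of the cyclobutanone carbonyl; at them O4-C2 and C3-O6 form, C10-C7 rises to a double bond, and O4-C10, C7-C3 and C2-O6 drop to single bonds.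

Signs aside, the labelled atoms bear about as much charge at the transition state as at the reactant end of the path.

Take 100 steps computed alike whose labelled atoms bear about as much charge, signs aside, at the transition state: acetonitrile in the conductor-like model lowers the barrier in 47 of them, leaves it about the same in 35 and raises it in 18; this step is among the 18 with the higher barrier; in SMD acetonitrile raises this step's barrier.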